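`CO[C:3]1=[CH:6][C@H:5](c2cccnc2)[C:2]1=O`

Before I put any trust in a barrier for a ring I want to open, I look at what hangs on that ring. This one has four members. C2 carries the ketone oxygen, and its neighbour C3 carries the methoxy group. C3 is double-bonded to C6, which holds one hydrogen. C5 bears the pyridyl group and a hydrogen, is the ring's one stereocentre, and is bonded to both C6 and C2.

The step as drawn is `CO[C:3]1=[CH:6][C@H:5](c2cccnc2)[C:2]1=O>>CO[C:3](/[CH:6]=[CH:5]\c1cccnc1)=[C:2]=O`. As drawn, from left to right, this step is an electrocyclic ring opening of a cyclobutenone to a vinylketene. Reading across the arrow, C2-C5 breaks, C2-C3 rises to a double bond, C6-C5 rises to a double bond, and C3-C6 drops to a single bond. The methoxy group stays on C3 and the pyridyl group stays on C5, while the stereocentre is gone from the open chain.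

What does a chemist who picks up this result want to know? How high is the barrier to opening the ring, and how far does that number depend on the level used? And where does the open chain sit against the ring at each level?

The saddle point and the minima on both sides were optimised at B3LYP-D3(BJ)/def2-SVP, and each of the other levels is a single point on those geometries. The level is B3LYP-D3(BJ)/def2-SVP in the gas phase and the energies are given in electronic energy, unless something else is named; a barrier is counted from the minimum at the reactant end of the path.

Three other levels come in, and the shifts come ahead of the barriers themselves. For the first of them, in electronic energy in the gas phase, the change from B3LYP-D3(BJ)/def2-SVP to B3LYP/6-31G(d)//B3LYP-D3(BJ)/def2-SVP moves the barrier, counted from the minimum at the reactant end of the path, by 0.8 kcal/mol, which counts as about the same. The second brings in a different functional, and in electronic energy in the gas phase, the change from B3LYP-D3(BJ)/def2-SVP to ωB97X-D/def2-SVP//B3LYP-D3(BJ)/def2-SVP raises the barrier, counted from the minimum at the reactant end of the path, by 7.1 kcal/mol. The third keeps that functional with another basis set, and in electronic energy in the gas phase, the change from B3LYP-D3(BJ)/def2-SVP to ωB97X-D/6-311+G(d,p)//B3LYP-D3(BJ)/def2-SVP raises the barrier, counted from the minimum at the reactant end of the path, by 5.8 kcal/mol.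

Now the barriers, in the same order. Opening the ring takes a barrier in electronic energy above the minimum at the reactant end of the path at B3LYP-D3(BJ)/def2-SVP in the gas phase that comes to 29.2 kcal/mol. The first of the other levels has a barrier in electronic energy above the minimum at the reactant end of the path at B3LYP/6-31G(d)//B3LYP-D3(BJ)/def2-SVP in the gas phase that comes to 30.0 kcal/mol. The second has a barrier in electronic energy above the minimum at the reactant end of the path at ωB97X-D/def2-SVP//B3LYP-D3(BJ)/def2-SVP in the gas phase that comes to 36.4 kcal/mol. The third has a barrier in electronic energy above the minimum at the reactant end of the path at ωB97X-D/6-311+G(d,p)//B3LYP-D3(BJ)/def2-SVP in the gas phase that comes to 35.0 kcal/mol.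

That leaves the open chain against the ring, again level by level. The step from ring to chain comes with a 10.7 kcal/mol reaction energy in electronic energy between the minima at the two ends of the path at B3LYP-D3(BJ)/def2-SVP in the gas phase. The first of the other levels has a 12.0 kcal/mol reaction energy in electronic energy between the minima at the two ends of the path at B3LYP/6-31G(d)//B3LYP-D3(BJ)/def2-SVP in the gas phase. The second has a 16.7 kcal/mol reaction energy in electronic energy between the minima at the two ends of the path at ωB97X-D/def2-SVP//B3LYP-D3(BJ)/def2-SVP in the gas phase. The third has a 15.3 kcal/mol reaction energy in electronic energy between the minima at the two ends of the path at ωB97X-D/6-311+G(d,p)//B3LYP-D3(BJ)/def2-SVP in the gas phase.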